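`[H]/N=[C:7](C)/[N+:4](=[CH:5]\C)[C-:1](C)C`

Which bonds among C1, N4, C5 and C7 have to be made and broken in `[H]/N=[C:7](C)/[N+:4](=[CH:5]\C)[C-:1](C)C>>[H]/N=[C:7](\C)[C:1](C)(C)/[N:4]=[CH:5]/C`? Sorted by what happens to the bonds, this step stands with steps that start from one molecule, from a public data set, recomputed at one level, in which likewise a carbon-carbon bond forms and a carbon-nitrogen bond breaks. The class takes in which changing bonds share an atom and leaves out all else in a structure; in size the members go up to 10 non-hydrogen atoms.

What is the reactant? It is one open-chain molecule, neutral overall, with formal charges on two neighbouring atoms: N4 is the positive centre and C1 the negative one. N4 has three neighbours, C1, C5 and C7. C1 carries two methyl groups. C5 is joined to N4 by a double bond and carries one hydrogen and one methyl group. C7 carries a methyl group and a double bond to an imine nitrogen, which bears a hydrogen.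

Which bonds change between the labelled atoms? C1-C7 forms and C7-N4 breaks, in the same step. At the saddle point, C1, N4 and C7 form a ring of three atoms, and C5 lies outside it.

What is new in the product? The new bond joins C1 to C7, and C1 now bears three carbon neighbours and N4. N4 has two neighbours, C1 and C5, and carries no formal charge; neither does C1.

Both barriers count from the minimum at the reactant end of the path, at B3LYP-D3(BJ)/def2-SVP in the gas phase, with geometries and harmonic frequencies of that level; in this class one molecule passes through the saddle point. No vibration is ever at rest; what all of them keep at absolute zero is the zero-point energy, and its change enters the barrier. In electronic energy the barrier is 23.6 kcal/mol, with zero-point energy 22.6 kcal/mol: this step's correction comes to -1.0 kcal/mol. -1.7 kcal/mol is the median correction over 135 of the class's steps, and -2.8 kcal/mol to -1.0 kcal/mol holds four in five of them; the step told here lies at the upper end of that range. The rule to carry over: electronic barrier less 1.7 kcal/mol gives the barrier with zero-point energy, within 1.1 kcal/mol for at least four in five counted steps. Tried on this step: 23.6 kcal/mol with 1.7 kcal/mol taken off comes to 21.9 kcal/mol; the calculation gives 22.6 kcal/mol: 0.7 kcal/mol off, inside the margin.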